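Notes to self on the cycloaddition of `[CH2:7]=[CH:2]/[CH:4]=[CH:1]/OC(C)=O` and `[CH2:5]=[CH:3]C#N`. The bonds change in a ring of six atoms at the saddle point: C1, C4, C2 and C7 from the acetoxy diene, C3 and C5 from the nitrile alkene. The shape is endo. Written out with labels, the step is `CC(=O)O/[CH:1]=[CH:4]/[CH:2]=[CH2:7].N#C[CH:3]=[CH2:5]>>CC(=O)O[C@@H:1]1[CH:4]=[CH:2][CH2:7][C@H:3](C#N)[CH2:5]1`.

Reading the structures: C7-C3 forms and C1-C5 forms, so the methylene end C7 goes to the carbon that bears the cyano group, and the acetoxy-bearing C1 goes to the methylene end C5. C7-C2 drops to a single bond, C4-C1 drops to a single bond, and C3-C5 drops to a single bond. C2-C4 rises to a double bond. The product `CC(=O)O[C@@H:1]1[CH:4]=[CH:2][CH2:7][C@H:3](C#N)[CH2:5]1` is a cyclohexene that carries the acetoxy group on C1 and the cyano group on C3.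

The saddle point and the minima on both sides were optimised at B3LYP-D3(BJ)/def2-SVP; every other level is a single point on those geometries. What is open: how high is the barrier, and how much does the number move when the level changes?

Convention for the energies: the level is B3LYP-D3(BJ)/def2-SVP in the gas phase and the energies are given in electronic energy, unless something else is named; a barrier is counted from the separated molecules.

Shifts come ahead of the barriers, going through the levels by name. To begin, in electronic energy in the gas phase, the change from B3LYP-D3(BJ)/def2-SVP to M06-2X/def2-SVP//B3LYP-D3(BJ)/def2-SVP raises the barrier, counted from the separated molecules, by 2.4 kcal/mol. Next, in electronic energy in the gas phase, the change from B3LYP-D3(BJ)/def2-SVP to PBE0-D3(BJ)/def2-TZVP//B3LYP-D3(BJ)/def2-SVP moves the barrier, counted from the separated molecules, by 0.5 kcal/mol, which counts as about the same. Then the two range-separated ones: in electronic energy in the gas phase, the change from B3LYP-D3(BJ)/def2-SVP to ωB97M-V/def2-SVP//B3LYP-D3(BJ)/def2-SVP raises the barrier, counted from the separated molecules, by 2.9 kcal/mol. Finally, in electronic energy in the gas phase, the change from B3LYP-D3(BJ)/def2-SVP to ωB97X-D/def2-TZVP//B3LYP-D3(BJ)/def2-SVP raises the barrier, counted from the separated molecules, by 7.0 kcal/mol.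

Now the barriers themselves, in the same order of levels. The calculation gives the following for my summary card: on the geometries optimised at B3LYP-D3(BJ)/def2-SVP, the saddle point's and those of the minima on both sides, the barrier in electronic energy above the separated molecules in the gas phase comes to 12.0 kcal/mol at B3LYP-D3(BJ)/def2-SVP, 14.3 kcal/mol at M06-2X/def2-SVP, 12.5 kcal/mol at PBE0-D3(BJ)/def2-TZVP, 14.9 kcal/mol at ωB97M-V/def2-SVP and 18.9 kcal/mol at ωB97X-D/def2-TZVP.

What does the step release at each of these levels? At the geometry's own level the calculation gives a -44.4 kcal/mol reaction energy in electronic energy between the separate, relaxed molecules of the two sides at B3LYP-D3(BJ)/def2-SVP in the gas phase. The next level gives a -49.9 kcal/mol reaction energy in electronic energy between the separate, relaxed molecules of the two sides at M06-2X/def2-SVP//B3LYP-D3(BJ)/def2-SVP in the gas phase. After that comes a -49.3 kcal/mol reaction energy in electronic energy between the separate, relaxed molecules of the two sides at PBE0-D3(BJ)/def2-TZVP//B3LYP-D3(BJ)/def2-SVP in the gas phase. The fourth calculation gives a -53.5 kcal/mol reaction energy in electronic energy between the separate, relaxed molecules of the two sides at ωB97M-V/def2-SVP//B3LYP-D3(BJ)/def2-SVP in the gas phase. The fifth gives a -46.4 kcal/mol reaction energy in electronic energy between the separate, relaxed molecules of the two sides at ωB97X-D/def2-TZVP//B3LYP-D3(BJ)/def2-SVP in the gas phase.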